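The two molecules are `[NH:5]=[CH2:4]` and `[H]/[N:8]=[C:6](/C)[CH:3](C)C`. In the small imine, N5 carries one hydrogen and C4 is a methylene end. In the other imine, N8 carries a hydrogen, C6 bears a methyl group, and C3, next to C6, bears two methyl groups and the hydrogen H3.

What has to happen to reach `C[C:6]([NH:8][NH:5][CH3:4])=[C:3](C)C`? C3-H3 breaks and C4-H3 forms, so H3 passes from one molecule to the other. N8-N5 forms and joins the two nitrogen atoms. C6-C3 rises to a double bond, N8-C6 drops to a single bond, and C4-N5 drops to a single bond.

How are these atoms arranged at the saddle point? H3, C3, C6, N8, N5 and C4 make up a ring of six atoms there.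

Where do the structures come from, and how is an energy counted? The saddle point and the minima on both sides were optimised at B3LYP-D3(BJ)/def2-SVP, and unless something else is named, an energy here is an electronic energy at B3LYP-D3(BJ)/def2-SVP in the gas phase, and a barrier is counted from the separated molecules.

Two questions remain open. What does the dispersion term do to the barrier of this step? What does going to ωB97M-V/def2-TZVP do to it, with the structures kept?

On the dispersion term, the calculation finds that at B3LYP-D3(BJ)/def2-SVP, in electronic energy, the D3(BJ) dispersion term lowers the barrier, counted from the separated molecules, by 6.3 kcal/mol.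

For the other level, in electronic energy in the gas phase, the change from B3LYP-D3(BJ)/def2-SVP to ωB97M-V/def2-TZVP//B3LYP-D3(BJ)/def2-SVP raises the barrier, counted from the separated molecules, by 10.9 kcal/mol.

How high, then, is the barrier at each of the three levels? In the calculation, keeping the structures of the saddle point and of the minima on both sides as B3LYP-D3(BJ)/def2-SVP gave them, the barrier in electronic energy above the separated molecules in the gas phase is 39.3 kcal/mol at B3LYP-D3(BJ)/def2-SVP, 45.6 kcal/mol at B3LYP/def2-SVP and 50.2 kcal/mol at ωB97M-V/def2-TZVP.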